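Which bonds, by their atom labels, have to be made and broken here: `C1O[CH:7]1[CH:5]([NH2:9])[NH2:3]>>[NH2+:9]=[C-:5][NH2:3].C1O[CH2:7]1`? In this step a carbon-hydrogen bond forms, a carbon-carbon bond breaks, a carbon-hydrogen bond breaks and a carbon-nitrogen single bond becomes a double bond; the steps of its class, steps that start from one molecule, taken from two public data sets and computed anew, all share this pattern of bonds between the same elements. Membership goes by the changing bonds and by which of them share an atom, not by what else the molecule bears; the largest member has 10 non-hydrogen atoms.

Look at the reactant with me. You have one molecule, a three-membered ring of two carbons and one oxygen, and the labelled ring carbon is C7. What does C7 bear beyond the ring? One hydrogen and the side carbon C5. And C5? It carries H5 and two amino groups, through N3 and N9. Now read the changes. C7-C5 breaks, C5-H5 breaks, and the new bond C7-H5 forms, all in the same step. Which atom takes H5? C7 does, in the place the side carbon held, and this product is the unsubstituted three-membered ring with two hydrogens on each carbon. The second product comes from the side carbon: C5 has no hydrogen left, bears the two nitrogens alone and carries a formal negative charge. C5-N9 rises to a double bond, and N9 bears two hydrogens and a formal positive charge. At the saddle point, C5, C7 and H5 form a ring of three atoms, and N3 and N9 lie outside it.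

In this class one molecule passes through the saddle point; level, geometries and harmonic frequencies: B3LYP-D3(BJ)/def2-SVP, gas phase; both barriers count from the minimum at the reactant end of the path. Vibrations keep half a quantum each even at absolute zero: the zero-point energy; its change on the way to the saddle point goes into the barrier. The electronic barrier of this step, 95.6 kcal/mol, becomes 90.3 kcal/mol with zero-point energy: the correction amounts to -5.3 kcal/mol. Over 89 counted steps of the class: a median correction of -5.0 kcal/mol, -5.6 kcal/mol to -4.2 kcal/mol for four in five; this step's correction lies inside that range. Taking 5.0 kcal/mol off the electronic barrier of each of these steps gave the one with zero-point energy to within 0.8 kcal/mol in at least four cases in five: the margin to keep. What the median correction gives here, 90.6 kcal/mol, misses the computed 90.3 kcal/mol by 0.3 kcal/mol: inside the margin.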